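The question: which bonds change in the step `n1c(N(C[CH:8]=[CH2:3])C(N2CC(C2)(C)C)=O)[c:1]c(cc1)-c1c2ccncc2n(C2CCOCC2)c1>>c1c2c(ccn1)c(cn2C1CCOCC1)-c1[c:1]2[CH2:3][CH:8]CN(C(N3CC(C)(C)C3)=O)c2ncc1`, what does its transition state look like, and how high is its barrier?

C3-C1 has to form, and C3-C8 falls to a single bond; no bond breaks as drawn. The step is an attack of an aryl radical on an allyl group that makes a six-membered ring. In the reactant, C1 carries the unpaired electron and sits on the pyridine ring. One neighbour of C1 bears the urea nitrogen, and the other bears a fused bicyclic group whose nitrogen carries a tetrahydropyranyl ring. The urea nitrogen also holds the allyl group, with C8 as its inner carbon and C3 as its terminal methylene. The second urea nitrogen belongs to a four-membered ring with two methyl groups on one carbon. The new ring runs from C1 through C3 and C8 to the allyl methylene next to nitrogen, then through that nitrogen and the pyridine carbon beside C1. In the product, C8 carries the unpaired electron.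

How close are C3 and C1 in the transition structure, and how far has C3-C8 stretched there? The computed structure has C3-C1 of length 2.33 Å in the transition state and C3-C8 at 1.34 Å at the transition state. On either side of it stand C3-C8 at 1.32 Å at the path's start and C3-C8 at 1.49 Å at the path's product end. The closed ring shows C3-C1 of length 1.51 Å at the product end.

How large is the barrier, and where does the step finish? In what comes now, the zero is the starting minimum, in gas-phase electronic energy. The neural network potential OrbMol v2 gave both energies and geometries. The computation returns a barrier that comes to 6.8 kcal/mol. For the closure as a whole, it has a reaction energy of -37.0 kcal/mol from start to end of the path. One starting conformer stands behind the barrier. The potential approximates ωB97M-V with def2-TZVPD.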